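The first thought on seeing `C=C[N:1]=[N+:4]=[N-:7].N#CC[CH:9]=[CH2:5]>>C=C[N:1]1[N:4]=[N:7][CH2:5][C@@H:9]1CC#N` concerns the ring that must close. N1, which bears the vinyl group, has to bond to C9, the alkene carbon with the cyanomethyl group. N7, the free end of the nitrogen chain, has to bond to C5, the terminal methylene, and a ring of five atoms closes. As drawn, N1-N4 drops to a single bond and C9-C5 drops to a single bond, while the ring keeps a double bond between N4 and N7. The vinyl group and the cyanomethyl group both stay on the ring as side groups. As drawn, from left to right, this step is a 1,3-dipolar cycloaddition of an azide to an alkene. Partner A is `C=C[N:1]=[N+:4]=[N-:7]`, which bears N1, N4 and N7, and partner B is `[CH2:5]=[CH:9]CC#N`, which bears C5 and C9.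

The forecaster reasoned that neither partner would be strongly polarized. The cyanomethyl group should withdraw only weakly through its one saturated carbon, and the vinyl group should delocalize only somewhat into the azide. The barrier above the complex of the two partners should therefore stand a bit higher than for a strongly activated alkene. The forecaster mistook N7 for the more nucleophilic end, which in an azide is the substituted nitrogen, here N1. C5 should be the slightly more electrophilic carbon, with the weakly withdrawing group on C9. The forecaster expected N7-C5 to be the shorter and more developed bond at the transition state, and it expected N1-C9 to be the longer. Both distances should stand well beyond final bond lengths. The forecaster judged the reaction to be quite exothermic, and it concluded that the transition state would be early.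

The path runs in one stage, through a saddle point with a single imaginary frequency of 383i cm-1. For the bond at the substituted carbon, the optimised structure has N1-C9 measuring 2.16 Å at the transition state, with N1-C9 measuring 1.46 Å at the product end of the path. The blind forecast of 2.30 Å for N1-C9 at the transition state is 0.14 Å longer than the calculated value and counts as a hit. At the methylene end, the calculation has N7-C5 measuring 2.09 Å, with N7-C5 measuring 1.48 Å at the product end of the path. The blind forecast of 2.12 Å for N7-C5 at the transition state is 0.03 Å longer than the calculated value and counts as a hit. The vibration that carries the system across the saddle involves both new bonds: of the stretching of the two forming bonds in the imaginary mode, N7-C5 makes up 62%.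

Bonding at the saddle point comes next. The bond orders are of Wiberg's kind, in the IAO basis and the charges are IAO charges, at B3LYP-D3(BJ)/def2-SVP. The two new bonds stand at a bond order of 0.32 for N1-C9 at the transition state and a bond order of 0.40 for N7-C5. In the nitrogen chain and the alkene, the same structure has a bond order of 1.39 for N1-N4, a bond order of 2.09 for N4-N7 and a bond order of 1.53 for C9-C5. Measured as progress, N1-C9 has covered 33% of the way to its product bond order, and N7-C5 has covered 40% of the way to its product bond order. On average the two forming bonds stand at 37% of their change in bond order, with a synchronicity of 0.91 at the transition state. On the look of the saddle point, the blind forecast that the transition state would be early holds: the saddle point is early.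

The cost of reaching this geometry remains. Energies are given in electronic energy at ωB97M-V/def2-TZVP//B3LYP-D3(BJ)/def2-SVP in the gas phase and a barrier is counted from the complex of the two partners, unless something else is named. The energy account starts from the shapes that the partners take at the saddle point: the 22.1 kcal/mol of electronic energy to distort partner A, the 8.7 kcal/mol of electronic energy to distort partner B and the electronic interaction energy of -18.2 kcal/mol between them add up to the barrier of 12.6 kcal/mol in electronic energy above the separated molecules at B3LYP-D3(BJ)/def2-SVP in the gas phase. Beyond the saddle point lies the ring, with a reaction energy that comes to -25.9 kcal/mol between the minima at the two ends of the path, in electronic energy at ωB97M-V/def2-TZVP//B3LYP-D3(BJ)/def2-SVP in the gas phase. For the climb itself, the calculation arrives at a barrier of 22.8 kcal/mol above the complex of the two partners, in electronic energy at ωB97M-V/def2-TZVP//B3LYP-D3(BJ)/def2-SVP in the gas phase. The blind forecast of 20.5 kcal/mol for the barrier in electronic energy above the complex of the two partners at ωB97M-V/def2-TZVP//B3LYP-D3(BJ)/def2-SVP in the gas phase lies 2.3 kcal/mol under the calculated value.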